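Take the reaction as drawn, and ask which bonds have to be made and broken: `C[Se@:2](=[O:3])[CH2:1][CH2:7]C1CC1>>C[Se:2][OH:3].C1CC1[CH:7]=[CH2:1]`. As drawn, from left to right, this step is a selenoxide syn elimination. You need one new bond, H7-O3, and two broken ones, H7-C7 and C1-Se2. Where do these atoms sit in the reactant? Se2 carries a methyl group, O3 by a double bond, and the methylene carbon C1, and the drawing fixes its configuration. C1 is joined to C7, which holds H7, another hydrogen and a cyclopropyl group. What comes out? Two molecules. H7 passes from C7 to O3, and C1 leaves Se2. In one product, Se2 bears the methyl group and O3, Se2-O3 drops to a single bond, and O3 bears the former H7. In the other, C7-C1 rises to a double bond, with C1 as a methylene end and the three-membered ring on C7. Every structure stays as optimised in the gas phase; a solvent model changes the energy alone; one level serves throughout, B3LYP-D3(BJ)/def2-SVP, and the energies are electronic; as its zero a barrier has the reactant at its lowest located minimum. For this step the calculation gives a barrier of 22.6 kcal/mol in a conductor-like polarizable continuum model of acetonitrile and of 22.1 kcal/mol in the SMD (solvation model based on density) continuum model of acetonitrile: the change of model shifts the barrier by -0.5 kcal/mol. In the class as counted, 148 steps, the shifts centre on a median of -0.4 kcal/mol, with eight of ten inside -0.7 kcal/mol to -0.1 kcal/mol; this step, itself counted, lies within that span. As for a further step of this class, the class's rule gives that step's barrier in the SMD model of acetonitrile as the one in the conductor-like model of acetonitrile less 0.4 kcal/mol; the margin on that is 0.3 kcal/mol, the farthest that the span runs from its median; such a margin leaves each model's own error aside; the margin of this class is larger than half of its median shift (0.3 kcal/mol against 0.4 kcal/mol): in eight of ten counted steps the barrier shifts the same way, by -0.7 kcal/mol at one end and -0.1 kcal/mol at the other, so the class gives the direction and not the size. With this step's own numbers the rule reads 22.6 kcal/mol less 0.4 kcal/mol, or 22.2 kcal/mol; computed in the SMD model of acetonitrile, the barrier is 22.1 kcal/mol, and that leaves 0.1 kcal/mol, inside the margin; had nothing been taken off, 0.5 kcal/mol would lie between the two. On the same geometries the more reliable ωB97M-V/def2-TZVP puts this step's gas-phase barrier 7.8 kcal/mol higher than B3LYP-D3(BJ)/def2-SVP does.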